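`[H]/N=[CH:7]\C.[H]/N=[C:4](\C)[O:1]C`

C4-C7 has to form, O1-H7 has to form, C7-H7 has to break and C4-O1 has to break in the reaction `[H]/N=[CH:7]\C.[H]/N=[C:4](\C)[O:1]C>>C[OH:1].[H]/N=[C:7](C)/[C:4](C)=N/[H]`. The steps classed with this one are steps that start from two molecules, taken from a public data set and computed anew; they share one pattern of bonds with it: a carbon-carbon bond forms, a hydrogen-oxygen bond forms, a carbon-hydrogen bond breaks and a carbon-oxygen bond breaks. The sorting looks at the changing bonds and at which of them share an atom, at nothing beyond in the molecules; the members hold up to 10 non-hydrogen atoms.

One molecule, `[H]/N=[CH:7]\C`, is an imine: C7 carries a methyl group and H7, and it is double-bonded to a nitrogen that bears one hydrogen. The other, `[H]/N=[C:4](\C)[O:1]C`, is a methyl imidate: C4 carries a methyl group and O1, and it is double-bonded to a nitrogen that bears one hydrogen, while O1 carries a methyl group of its own. Neither molecule holds a ring, and neither carries a formal charge. In this one step C7-H7 breaks and O1-H7 forms, with H7 passing from carbon to oxygen. C4-O1 breaks in the same step, and C4-C7 forms between the two carbons of the imine units. At the saddle point the reacting atoms C4, C7, H7 and O1 form a ring of four atoms. The products are methanol, `C[OH:1]`, in which O1 now bears the former H7, and the diimine `[H]/N=[C:7](C)/[C:4](C)=N/[H]`, in which the new C4-C7 bond links two carbons that each bear a methyl group and an imine nitrogen.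

Geometries from B3LYP-D3(BJ)/def2-SVP; on them electronic energies in the gas phase, barriers from the separated molecules. From B3LYP/def2-SVP to B3LYP-D3(BJ)/def2-SVP this step's barrier goes from 83.6 kcal/mol to 77.1 kcal/mol: by -6.5 kcal/mol. Over 72 steps of the class, computed alike, that change has a median of -5.5 kcal/mol; its middle eight tenths run from -7.0 kcal/mol to -4.1 kcal/mol: this step lies inside that span. What to allow for on a next step of this class computed alike: 1.5 kcal/mol around the barrier at B3LYP/def2-SVP with the class's median added, as in eight of ten or more of these steps. Taken as it is, this step's barrier at B3LYP/def2-SVP misses the one at B3LYP-D3(BJ)/def2-SVP by 6.5 kcal/mol; the class's median added gives a sum of 78.1 kcal/mol, 1.0 kcal/mol away: within the allowance. This step is itself among the 72 steps counted.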